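The groups on and next to the reacting atoms stand in the drawing of the reaction: `COC(=O)[C:5]#[N+:4][S-:9].C=CC(=O)[CH:2]=[CH2:3]>>C=CC(=O)[C@H:2]1[C:5](C(=O)OC)=[N:4][S:9][CH2:3]1`. As drawn, from left to right, this step is a 1,3-dipolar cycloaddition of a nitrile sulfide to an alkene.

What does the nitrile sulfide carry? In `COC(=O)[C:5]#[N+:4][S-:9]` the reacting atoms form a chain of three, C5, N4 and S9. C5 is triple-bonded to N4, N4 bears the formal positive charge, and S9 at the end of the chain bears the formal negative charge. The methyl ester group is the sole substituent on C5, joined through its carbonyl carbon. S9 has no substituent beyond N4.

What does the alkene bring? `C=CC(=O)[CH:2]=[CH2:3]` is divinyl ketone, a carbonyl carbon bearing two vinyl groups. One of these reacts. C2 is its inner carbon, bonded directly to the carbonyl carbon and bearing one hydrogen. C3 is its methylene end, with two hydrogens and no other group. The second vinyl group stands outside the reacting atoms and is unchanged in the product.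

Which bonds change? Two bonds form. C5-C2 joins the nitrile carbon to the carbon next to the ketone, and S9-C3 joins sulfur to the methylene end. C2-C3 drops to a single bond. C5-N4, a triple bond in the drawn reactant, is a double bond in the drawn product.

What is new in the product? `C=CC(=O)[C@@H:2]1[CH2:3][S:9][N:4]=[C:5]1C(=O)OC` holds a five-membered ring of C2, C5, N4, S9 and C3. C2 is now a stereocentre bearing the ketone with its vinyl group, C5 keeps the ester group, and the formal charges on N4 and S9 are gone.

On geometries from B3LYP-D3(BJ)/def2-SVP throughout: electronic energies in the gas phase, with barriers from the complex of the two partners. From the separated molecules this step's barrier at B3LYP-D3(BJ)/def2-SVP reads -1.2 kcal/mol: the minus sign means that the saddle point lies below them; they first bind to a complex 7.7 kcal/mol below them, and from that complex the barriers here are counted. The depth of the complex is no sharp number here: in a double-zeta basis close partners borrow each other's basis functions, and that lowers both the complex and the transition state by a few kcal/mol against the separated molecules. 6.5 kcal/mol at B3LYP-D3(BJ)/def2-SVP, 6.9 kcal/mol at B3LYP-D3(BJ)/def2-TZVP: this step's barrier moves by +0.4 kcal/mol between the two. Its class, 667 steps computed alike, has a median of +0.7 kcal/mol for that change, with eight of ten from +0.1 kcal/mol to +1.1 kcal/mol: this step lies inside that span. A next step of this class computed alike: its barrier at B3LYP-D3(BJ)/def2-SVP plus the class's median, give or take 0.6 kcal/mol, is what to expect at B3LYP-D3(BJ)/def2-TZVP: it held in eight of ten or more of these steps. For this step too the sum came within the allowance: 7.2 kcal/mol, 0.3 kcal/mol from its barrier at B3LYP-D3(BJ)/def2-TZVP; without the median added the miss is 0.4 kcal/mol; this step is one of the 667 steps counted.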